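In the step `C/[CH:8]=[CH:6]/[CH:2]=[CH:9]/Cl.CCOC[CH:4]=[O:7]>>CCOC[C@@H:4]1[C@@H:9](Cl)[CH:2]=[CH:6][C@@H:8](C)[O:7]1`, the chlorine atom sits on C9 at one end of the diene and the methyl group sits on C8 at the other. The ethoxymethyl group sits on C4, the carbonyl carbon of the aldehyde, and O7 is the carbonyl oxygen. The step drawn here, read from left to right, is a hetero-Diels-Alder reaction of a diene with a heterodienophile. C9-C4 and C8-O7 form, and a six-membered ring closes through C2 and C6. C2-C6 rises to a double bond, C9-C2 and C6-C8 each drop to a single bond, and C4-O7 drops to a single bond.

The forecaster reasoned that the strong carbonyl pi bond would make the aldehyde a poor partner for the diene. It judged that the chlorine on C9 and the methyl group on C8 would have no large effect. The forecaster concluded that the concerted barrier would lie above that of an all-carbon cycloaddition. For the energy of the whole step, the forecaster reasoned that two pi bonds would be traded for two sigma bonds. It expected a smaller gain than in all-carbon cases because a carbon-oxygen single bond would replace a strong carbonyl pi bond. It thought that the lost conjugation of the diene would reduce the gain further.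

What follows is electronic energy at ωB97M-V/def2-TZVP on geometries from B3LYP-D3(BJ)/def2-SVP in the gas phase, with each barrier counted from the separated molecules, wherever nothing else is named. The transition state computed for this step is the exo one. The calculation finds a barrier that comes to 23.6 kcal/mol above the separated molecules, in electronic energy at ωB97M-V/def2-TZVP//B3LYP-D3(BJ)/def2-SVP in the gas phase. The blind forecast of 30.0 kcal/mol for the barrier in electronic energy above the separated molecules at ωB97M-V/def2-TZVP//B3LYP-D3(BJ)/def2-SVP in the gas phase proved 6.4 kcal/mol too high.

A second starting point gives a barrier that comes to 24.4 kcal/mol above the complex of the two partners, in electronic energy at ωB97M-V/def2-TZVP//B3LYP-D3(BJ)/def2-SVP in the gas phase. The gap between the two zeros has a value of its own: counted from the complex of the two partners the barrier in electronic energy at B3LYP-D3(BJ)/def2-SVP in the gas phase is 4.1 kcal/mol higher than counted from the separated molecules. Keep basis-set superposition in mind: with a double-zeta basis, partners that sit close use each other's basis functions, so the complex and the saddle point both come out a few kcal/mol too low relative to the separated molecules.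

The geometry's own level gives a barrier that comes to 16.9 kcal/mol above the separated molecules, in electronic energy at B3LYP-D3(BJ)/def2-SVP in the gas phase. Other functionals on the same structures then shift this value: going from B3LYP-D3(BJ)/def2-SVP to M06-2X/def2-TZVP//B3LYP-D3(BJ)/def2-SVP, in electronic energy in the gas phase, raises the barrier, counted from the separated molecules, by 7.2 kcal/mol. In the same way, going from B3LYP-D3(BJ)/def2-SVP to ωB97X-D/def2-TZVP//B3LYP-D3(BJ)/def2-SVP, in electronic energy in the gas phase, raises the barrier, counted from the separated molecules, by 9.3 kcal/mol.

Continuum models of the surroundings come last: the barrier, counted from the separated molecules, moves by 1.0 kcal/mol on the way from the gas phase into a conductor-like polarizable continuum model of acetonitrile, at B3LYP-D3(BJ)/def2-SVP, in electronic energy: the two values count as about the same. A second solvent gives a further entry: the barrier, counted from the separated molecules, moves by 0.6 kcal/mol on the way from the gas phase into a conductor-like polarizable continuum model of toluene, at B3LYP-D3(BJ)/def2-SVP, in electronic energy: the two values count as about the same. One last entry completes the set: the barrier, counted from the separated molecules, rises by 1.2 kcal/mol on the way from the gas phase into the SMD (solvation model based on density) continuum model of toluene, at B3LYP-D3(BJ)/def2-SVP, in electronic energy.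

The path ends with a -27.8 kcal/mol reaction energy between the minima at the two ends of the path, in electronic energy at ωB97M-V/def2-TZVP//B3LYP-D3(BJ)/def2-SVP in the gas phase. The geometry's own level gives a -24.3 kcal/mol reaction energy between the minima at the two ends of the path, in electronic energy at B3LYP-D3(BJ)/def2-SVP in the gas phase. The overall step has a -28.7 kcal/mol reaction energy between the separate, relaxed molecules of the two sides, in electronic energy at ωB97M-V/def2-TZVP//B3LYP-D3(BJ)/def2-SVP in the gas phase. The blind forecast of -15.0 kcal/mol for the reaction energy in electronic energy between the separate, relaxed molecules of the two sides at ωB97M-V/def2-TZVP//B3LYP-D3(BJ)/def2-SVP in the gas phase proved 13.7 kcal/mol too high.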